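Groups first, straight from the drawing: `[CH:2]#[N+:3][S-:1].C[C:6](C)=[CH:7]c1ccncc1>>C[C:6]1(C)[CH:2]=[N:3][S:1][C@H:7]1c1ccncc1`. As drawn, from left to right, this step is a 1,3-dipolar cycloaddition of a nitrile sulfide to an alkene.

Note to self, start with the nitrile sulfide: C2 carries one hydrogen and has a triple bond to N3, N3 holds the formal positive charge, and S1, the terminal atom, holds the formal negative one. The alkene has two different ends. C6 bears two methyl groups and no hydrogen. C7 bears one hydrogen and a pyridine ring, joined through the ring carbon opposite the ring nitrogen. Now the pairing: C2-C6 forms between the hydrogen-bearing carbon of the nitrile sulfide and the dimethyl carbon of the alkene, and S1-C7 forms between the sulfur and the carbon with the pyridine ring on it. In the same step, C2-N3 drops to a double bond and C6-C7 drops to a single bond. The product is a neutral five-membered ring made of C2, N3, S1, C7 and C6, with no formal charges drawn. Its C7 is drawn as a stereocentre with one defined configuration.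

One level serves throughout, B3LYP-D3(BJ)/def2-SVP, and the energies are electronic; every barrier is taken from the separated molecules; a solvent model enters by single points alone, on the geometries optimised in the gas phase. The barrier of this step is 6.3 kcal/mol in the gas phase, 8.4 kcal/mol in a conductor-like polarizable continuum model of acetonitrile: a change of +2.1 kcal/mol. With 570 steps of this class counted, eight of ten shifts lie from +1.7 kcal/mol to +4.4 kcal/mol, around a median of +2.6 kcal/mol; this step belongs to those counted and lies within that span. Turning to a further step of this class, the barrier in the conductor-like model of acetonitrile is estimated as the one in the gas phase plus 2.6 kcal/mol, the margin being 1.8 kcal/mol, the span's greatest distance from the median; such a margin leaves the continuum model's own error aside; more than half of the median shift is margin here (1.8 kcal/mol of 2.6 kcal/mol): the direction carries to a further step, the size much less so. With this step's own numbers the rule reads 6.3 kcal/mol plus 2.6 kcal/mol, or 8.9 kcal/mol, beside 8.4 kcal/mol computed in the conductor-like model of acetonitrile, a distance of 0.5 kcal/mol, inside the margin; without the 2.6 kcal/mol of the rule the gap is 2.1 kcal/mol.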